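`c1ccc(O[C@H:5]2[CH:2]=[N:9][CH2:6]2)cc1>>c1ccc(O/[CH:5]=[CH:2]/[N:9]=[CH2:6])cc1`

`CC(C)[C@H:5]1[CH:2]=[N:9][CH2:6]1>>CC(C)/[CH:5]=[CH:2]/[N:9]=[CH2:6]`

Taken from left to right as drawn, the one reaction is a four-electron ring opening of a 1-azetine and so is the other.

The single change between the two structures is one group: a phenoxy group in the phenoxy member, an isopropyl group in the isopropyl member. On the left-hand side of each reaction stands a four-membered ring of the atoms C5, C2, N9 and C6, with a double bond between C2 and N9 and a methylene unit at C6. On the right-hand side of each stands an open chain of the same four atoms, running C5, C2, N9, C6, with a methylene end at C6 and a trans arrangement drawn about the C5-C2 bond. The bond changes are the same in both reactions. C5-C6 breaks, and the ring is gone. C5-C2 rises to a double bond, and so does N9-C6. C2-N9 drops to a single bond. The changed group sits directly on C5, an atom whose bonds change, on both sides of each reaction: on a ring carbon at the left, on the end carbon of the chain at the right. The phenoxy member attaches it through its oxygen atom, the isopropyl member through its central carbon atom.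

Reactants and products keep their gas-phase structures, and the solvent model is applied to these in a single-point calculation; the four reaction energies are electronic energies, computed at B3LYP-D3(BJ)/def2-SVP; one definition serves both members: right-hand side less left-hand side, taken between the reactant and the product, each at its lowest located minimum; a difference of 1.0 kcal/mol or less is too close to call; above that, the lower reaction energy is the more negative or less positive one.

In the gas phase the reaction energy of the phenoxy member is -12.3 kcal/mol and that of the isopropyl member -9.3 kcal/mol; the difference comes to 3.0 kcal/mol, and the lower value belongs to the phenoxy member.

The phenoxy member's reaction energy in a conductor-like polarizable continuum model of toluene amounts to -11.6 kcal/mol, the isopropyl member's to -8.7 kcal/mol: the phenoxy member is lower in reaction energy by 2.9 kcal/mol.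

Subtracting the phenoxy member's reaction energy from the isopropyl member's gives the energy of a formal exchange: the isopropyl member's reaction forwards, the phenoxy member's backwards.

Between the gas phase and the conductor-like model of toluene the shifts in reaction energy are +0.7 kcal/mol for the phenoxy member, +0.6 kcal/mol for the isopropyl member; the difference reads +3.0 kcal/mol in the gas phase and +2.9 kcal/mol in the conductor-like model of toluene and so changes by 0.1 kcal/mol.

The count for this class covers 313 pairs built from 264 reactions: 0.2 kcal/mol is the median size of a difference's change, 0.5 kcal/mol that of a reaction energy's shift; in eight pairs out of ten the change is 0.5 kcal/mol or less; 232 pairs can be ranked in the gas phase, and in the conductor-like model of toluene the ranking is unchanged in 225, reversed in none and lost, as too close, in 7; this pair was itself counted.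

Given a further pair from this class, take the difference in the conductor-like model of toluene to be its value in the gas phase: within 0.5 kcal/mol of that value eight times out of ten; of the 232 ranked pairs the ranking survives in 225; one reaction energy alone shifts by 0.5 kcal/mol in the median, at least double the 0.2 kcal/mol of a difference; agreement between the two settings is counted; the accuracy of the continuum model is a separate matter.

The rule, applied to this pair, misses by 0.1 kcal/mol, within the 0.5 kcal/mol allowed; and the phenoxy member keeps the lower reaction energy from the gas phase to the conductor-like model of toluene.

How often such an estimate holds was counted on some computed cases of the class; for further cases it may hold less often.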